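In `ClC=[C:5]=[O:9].O=[C:1]=[CH:6]C(F)(F)F>>O=[C:1]1[O:9]/[C:5](=C/Cl)[C@H:6]1C(F)(F)F`, a chlorine atom sits on the carbon next to C5, and a trifluoromethyl group sits directly on C6. The step drawn here, read from left to right, is a [2+2] cycloaddition of two ketenes to a 4-alkylidene beta-lactone (the diketene type). The left side holds two molecules. `[O:9]=[C:5]=CCl` is chloroketene, in which C5 is the central carbon of the ketene unit and O9 its oxygen. `O=[C:1]=[CH:6]C(F)(F)F` is trifluoromethylketene, in which C1 is the central carbon and C6 the terminal carbon, which also bears one hydrogen. The right side holds one molecule, `O=[C:1]1[O:9]/[C:5](=C/Cl)[C@H:6]1C(F)(F)F`, whose four-membered ring contains C1, O9, C5 and C6. The new bond C6-C5 joins the terminal carbon of trifluoromethylketene to the central carbon of chloroketene. The new bond C1-O9 joins the central carbon of trifluoromethylketene to the oxygen of chloroketene. C6-C1, drawn double in trifluoromethylketene, drops to a single bond. C5-O9, drawn double in chloroketene, drops to a single bond. In the product, O9 is the ring oxygen and C1 the carbonyl carbon of the lactone. The carbon bearing chlorine is joined to C5 by a double bond outside the ring, drawn with the chlorine trans to O9. C6 is a stereocentre in the product, drawn as one configuration. Both reaction energies are taken between the separate, relaxed molecules of the two sides, the reactant side's energy being taken off the product side's; in this class two molecules become one; everything here is at B3LYP-D3(BJ)/def2-SVP in the gas phase, the geometries and harmonic frequencies too. The correction of this step is +4.2 kcal/mol: its reaction energy is -32.5 kcal/mol in electronic energy and -28.3 kcal/mol with zero-point energy. Joining two molecules into one turns part of their free motion into vibrations; each vibration holds zero-point energy even at absolute zero, and the product side carries more of that energy. Over all 22,029 computed steps in which two molecules become one, whatever their class, none larger than 28 non-hydrogen atoms, +4.5 kcal/mol is the median correction, and from +3.4 kcal/mol to +5.6 kcal/mol lie four in five; without a class to go by, the estimate is the electronic reaction energy plus 4.5 kcal/mol, give or take 1.1 kcal/mol. That margin comes from the classes counted, most of them cycloadditions, and holds less often outside them. Set apart as this class, 134 counted steps show a median correction of +4.1 kcal/mol, with +3.8 kcal/mol to +4.7 kcal/mol for four in five; the step told here stands inside that range. Knowing the class sharpens the estimate: add 4.1 kcal/mol to the electronic reaction energy of a further step to reach the one with zero-point energy, margin 0.6 kcal/mol, as far as that range reaches from the median; it is the correction's spread that the margin measures: how accurate the reaction energy is at this level is another matter. For this step the coarser estimate is -28.0 kcal/mol, the computed value -28.3 kcal/mol: 0.3 kcal/mol away, inside the coarser rule's margin of 1.1 kcal/mol. The class's rule, worked likewise: -32.5 kcal/mol plus 4.1 kcal/mol gives -28.4 kcal/mol, 0.1 kcal/mol from the computed -28.3 kcal/mol, inside the class's margin of 0.6 kcal/mol; the nearer estimate is the class's.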